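How far does the barrier of this step depend on the level of theory you choose?

Let us begin with the groups at the reacting atoms in `COC[N:4]=[N+:1]=[N-:5].FC(F)(F)[C:7]#[N:2]>>COC[n:4]1[n:1][n:5][n:2][c:7]1C(F)(F)F`. N4, at one end of the azide chain, carries a methylene carbon, and that carbon carries a methoxy group. C7 of the cyano group carries a trifluoromethyl group, and its partner in the triple bond is N2. On the other side of the arrow, N4, N1, N5, N2 and C7 make up a five-membered ring, and the trifluoromethyl group stays on C7. Two bonds form to close that ring: N4-C7 and N5-N2. As drawn, from left to right, this step is a 1,3-dipolar cycloaddition of an organic azide to a cyano group.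

The saddle point and the minima on both sides were optimised at B3LYP-D3(BJ)/def2-SVP in gas phase. Every other level in this answer is a single point on those structures, and there are five of them. Two questions are open. How high does the saddle point stand at each level? And what reaction energy does each level assign to the step?

Here the level is B3LYP-D3(BJ)/def2-SVP in the gas phase, energies are told in electronic energy and a barrier is measured from the separated molecules, save where something else is named. The geometry's own level yields a barrier of 12.2 kcal/mol above the separated molecules, in electronic energy at B3LYP-D3(BJ)/def2-SVP in the gas phase. The first single point brings a barrier of 17.7 kcal/mol above the separated molecules, in electronic energy at B3LYP/6-31G(d)//B3LYP-D3(BJ)/def2-SVP in the gas phase. From the second single point comes a barrier of 17.9 kcal/mol above the separated molecules, in electronic energy at B3LYP-D3(BJ)/def2-TZVP//B3LYP-D3(BJ)/def2-SVP in the gas phase. The third single point brings in a different functional and comes out at a barrier of 16.2 kcal/mol above the separated molecules, in electronic energy at PBE0-D3(BJ)/def2-TZVP//B3LYP-D3(BJ)/def2-SVP in the gas phase. A fourth, again with a new functional, stands at a barrier of 17.9 kcal/mol above the separated molecules, in electronic energy at ωB97M-V/def2-TZVP//B3LYP-D3(BJ)/def2-SVP in the gas phase. The fifth and final one has a barrier of 14.8 kcal/mol above the separated molecules, in electronic energy at ωB97X-D/def2-SVP//B3LYP-D3(BJ)/def2-SVP in the gas phase.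

Now the two ends of the step, in the same sequence. The geometry's own level yields a -38.0 kcal/mol reaction energy between the separate, relaxed molecules of the two sides, in electronic energy at B3LYP-D3(BJ)/def2-SVP in the gas phase. The first single point has a -33.0 kcal/mol reaction energy between the separate, relaxed molecules of the two sides, in electronic energy at B3LYP/6-31G(d)//B3LYP-D3(BJ)/def2-SVP in the gas phase. The second has a -30.2 kcal/mol reaction energy between the separate, relaxed molecules of the two sides, in electronic energy at B3LYP-D3(BJ)/def2-TZVP//B3LYP-D3(BJ)/def2-SVP in the gas phase. The third brings a -41.6 kcal/mol reaction energy between the separate, relaxed molecules of the two sides, in electronic energy at PBE0-D3(BJ)/def2-TZVP//B3LYP-D3(BJ)/def2-SVP in the gas phase. The fourth comes out at a -38.9 kcal/mol reaction energy between the separate, relaxed molecules of the two sides, in electronic energy at ωB97M-V/def2-TZVP//B3LYP-D3(BJ)/def2-SVP in the gas phase. The fifth has a -44.6 kcal/mol reaction energy between the separate, relaxed molecules of the two sides, in electronic energy at ωB97X-D/def2-SVP//B3LYP-D3(BJ)/def2-SVP in the gas phase.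

Back to the saddle point, and to your question: how large is each shift from the geometry's own level? For the first single point, set against B3LYP-D3(BJ)/def2-SVP, B3LYP/6-31G(d)//B3LYP-D3(BJ)/def2-SVP raises the barrier, counted from the separated molecules, by 5.5 kcal/mol; both barriers are in electronic energy in the gas phase. For the second, set against B3LYP-D3(BJ)/def2-SVP, B3LYP-D3(BJ)/def2-TZVP//B3LYP-D3(BJ)/def2-SVP raises the barrier, counted from the separated molecules, by 5.7 kcal/mol; both barriers are in electronic energy in the gas phase. For the third, set against B3LYP-D3(BJ)/def2-SVP, PBE0-D3(BJ)/def2-TZVP//B3LYP-D3(BJ)/def2-SVP raises the barrier, counted from the separated molecules, by 4.0 kcal/mol; both barriers are in electronic energy in the gas phase. For the fourth, set against B3LYP-D3(BJ)/def2-SVP, ωB97M-V/def2-TZVP//B3LYP-D3(BJ)/def2-SVP raises the barrier, counted from the separated molecules, by 5.7 kcal/mol; both barriers are in electronic energy in the gas phase. For the fifth, set against B3LYP-D3(BJ)/def2-SVP, ωB97X-D/def2-SVP//B3LYP-D3(BJ)/def2-SVP raises the barrier, counted from the separated molecules, by 2.6 kcal/mol; both barriers are in electronic energy in the gas phase.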